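In `C/[CH:4]=[CH:8]\N.[H]/N=[CH:3]/[O:9]C>>[H]/N=[CH:3]/[CH:8](N)[CH:4](C)[O:9]C`, an amino group sits on C8 and a methyl group on C4, the two ends of a carbon-carbon double bond, while C3 of the other molecule carries an imino group and a methoxy group, whose oxygen is O9. Sorted by what happens to the bonds, this step stands with steps that start from two molecules, from a public data set, recomputed at one level, in which likewise a carbon-carbon bond forms, a carbon-oxygen bond forms, a carbon-oxygen bond breaks and a carbon-carbon double bond becomes a single bond. For the class it counts which bonds change and which of them share an atom, nothing else in the molecules; no member has more than 10 non-hydrogen atoms. One reactant is an enamine with a free amino group, a three-carbon chain whose C8 and C4 each bear one hydrogen. The other is a methyl imidate of formic acid: C3 bears one hydrogen, the imino nitrogen bears one hydrogen, and O9 links C3 to a methyl group. Two bonds form between the molecules: C3-C8 joins the imidate carbon to the carbon that holds the amino group, and O9-C4 joins the methoxy oxygen to the carbon that holds the methyl group. One bond breaks, C3-O9, inside the imidate, and C8-C4 drops to a single bond. At the saddle point, the reacting atoms C3, C8, C4 and O9 form a ring of four atoms. In the product `[H]/N=[CH:3]/[CH:8](N)[CH:4](C)[O:9]C`, C3 bears C8 where O9 stood, C8 bears C3 beside its amino group, and C4 bears the methoxy group beside its methyl group. One level throughout, B3LYP-D3(BJ)/def2-SVP, geometries and harmonic frequencies included; 298.15 K, ideal gases at 1 atm each; in this class two molecules meet at the saddle point; each barrier is taken from the separated molecules. The Gibbs free energy of activation is the electronic barrier plus the changes in zero-point energy and thermal enthalpy, plus the entropy term, which is minus the temperature times the change in entropy. For this step the calculation gives 65.3 kcal/mol in electronic energy and 77.7 kcal/mol in free energy: its correction is +12.4 kcal/mol. The entropy term alone comes to +13.1 kcal/mol: at the saddle point two molecules move as one unit, and free motion has turned into vibration. Over 170 counted steps of the class: a median correction of +12.6 kcal/mol, +9.8 kcal/mol to +14.2 kcal/mol for four in five; this step's correction lies inside that range. A margin of 2.8 kcal/mol around the electronic barrier plus 12.6 kcal/mol took in at least four in five of these steps: keep it for a further step. 65.3 kcal/mol plus 12.6 kcal/mol makes 77.9 kcal/mol; computed: 77.7 kcal/mol; the gap, 0.2 kcal/mol, lies inside the margin.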